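`C[CH2:4]C[C:1]1=[C:8](N)[CH2:3]1`

A: Four bonds carry the change. C4-H4 breaks and C3-H3 breaks. H3-H4 forms, and C4-C1 forms. That is what I read from `C[CH2:4]C[C:1]1=[C:8](N)[CH2:3]1>>C[CH:4]1C[C:1]12[C:8](N)=[CH:3]2.[H][H]`.

B: Show me the reactant on its own.

A: It is `C[CH2:4]C[C:1]1=[C:8](N)[CH2:3]1`, a cyclopropene with an amino group on C8 and a propyl chain on C1. C3 is the saturated ring carbon and bears H3. C4 is the middle carbon of the chain, one methylene away from C1, and bears H4.

B: And the products?

A: The two hydrogens leave as `[H][H]`. What remains is `C[CH:4]1C[C:1]12[CH:3]=[C:8]2N`. C4 is now joined to C1, so a second three-membered ring closes, and C1 is the spiro atom shared by both rings.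

B: The double bond is drawn in a different place as well.

A: Yes. C8-C1 drops to a single bond and C3-C8 rises to a double bond. The amino group stays on C8 throughout.

B: Which atoms make up the reacting ring?

A: C1, C3, H3, H4 and C4, a ring of five atoms.

B: Then my questions. Where on the path does the transition state lie? Do the four bonds change together or one after the other? How high is the barrier?

A: Two conventions before anything else. For the bonds, the charges are IAO charges and the bond orders are of Wiberg's kind, in the IAO basis. For the energies, the level is B3LYP-D3(BJ)/def2-SVP in the gas phase and the energies are given in electronic energy, unless something else is named; a barrier is counted from the minimum at the reactant end of the path.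

B: Start on the reactant side. I want to see the two hydrogens, their old carbon partners, and the gap between C4 and C1.

A: The calculation gives a point for that: at 24% of the stretch of the path in which the bonds change the electronic energy at B3LYP-D3(BJ)/def2-SVP in the gas phase is 82.0 kcal/mol above the minimum at the reactant end of the path, with H3-H4 at 1.06 Å (bond order 0.40), C4-C1 at 2.18 Å (0.18), C4-H4 at 1.47 Å (0.55), C3-H3 at 1.76 Å (0.40).

B: So where is the top?

A: By the calculation, the transition state comes at 39% of the stretch of the path in which the bonds change.

B: How is that position judged by the bonds themselves?

A: The calculation finds that judged by how far the bond changes have come, the transition state is late.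

B: And the height there?

A: The calculation gives a barrier of 88.3 kcal/mol in electronic energy above the minimum at the reactant end of the path at B3LYP-D3(BJ)/def2-SVP in the gas phase. On the same geometry it also gives a barrier of 94.2 kcal/mol in electronic energy above the minimum at the reactant end of the path at ωB97M-V/def2-TZVP//B3LYP-D3(BJ)/def2-SVP in the gas phase.

B: Now the sequence. Is the ring closure on pace with the hydrogen pair?

A: As for those two, along the path H3-H4 changes before C4-C1.

B: Is there a pause anywhere between them, or a second phase?

A: According to the calculation, along the path the bonds change in one stage.

B: Then take me to the product end. What I want to look at is the new ring bond, and how far the hydrogen molecule stands from the two carbons it left.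

A: The calculation has a point there too: at 99% of the stretch of the path in which the bonds change the electronic energy at B3LYP-D3(BJ)/def2-SVP in the gas phase is 65.6 kcal/mol above the minimum at the reactant end of the path, with H3-H4 at 0.77 Å (bond order 0.96), C4-C1 at 1.73 Å (0.81), C4-H4 at 2.23 Å (0.02), C3-H3 at 2.72 Å (0.01).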